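`CC(C)(C)C[S:3][O:2][CH2:5][C:7]#[CH:9]`

C9-S3 has to form and C5-O2 has to break in `CC(C)(C)C[S:3][O:2][CH2:5][C:7]#[CH:9]>>CC(C)(C)C[S@:3]([CH:9]=[C:7]=[CH2:5])=[O:2]`. As drawn, from left to right, this step is a [2,3]-sigmatropic rearrangement of a propargylic sulfenate to an allenyl sulfoxide.

What is the molecule on the left? It is an open chain with sulfur and oxygen bonded to each other in its middle. S3 carries a methylene group that bears a tert-butyl group, and O2 is its other neighbour. O2 is joined to C5, a carbon with two hydrogens. C5 is bonded to C7 of a carbon-carbon triple bond, and the other end of that triple bond, C9, carries one hydrogen.

What stands on the right? The three carbons C5, C7 and C9 form an allene, attached to sulfur through C9. S3 has three neighbours here: C9, O2 and the methylene group with its tert-butyl group, and the structure is drawn with a defined configuration at S3. O2 has S3 as its single partner. C5 is the methylene end of the allene, C9 holds one hydrogen, and C7 in the middle holds none.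

Which other bonds change in the drawing? O2-S3 rises to a double bond. C7-C5 rises to a double bond. C9-C7 drops to a double bond.

A reaction energy is the difference between the reactant and the product, each at its lowest located minimum; electronic energies in the gas phase are used throughout; only the level of the energy changes: the geometries are those of B3LYP-D3(BJ)/def2-SVP. From B3LYP-D3(BJ)/def2-SVP to B3LYP-D3(BJ)/def2-TZVP this step's reaction energy goes from 5.6 kcal/mol to -7.0 kcal/mol; the shift is -12.6 kcal/mol; the two levels give the reaction energy opposite signs. Among the 89 steps counted for this class, the shift has its median at -11.8 kcal/mol; -12.8 kcal/mol to -11.3 kcal/mol holds eight of ten; this step, one of those counted, lies inside that span. With a further step of this class in hand, its reaction energy at B3LYP-D3(BJ)/def2-SVP less 11.8 kcal/mol stands for the one at B3LYP-D3(BJ)/def2-TZVP, usually to within 1.0 kcal/mol (how far the span above reaches from its median); the margin tells how well the one level can stand in for the other in this class, not how accurate either is. For this step the rule yields 5.6 kcal/mol less 11.8 kcal/mol, that is -6.2 kcal/mol; at B3LYP-D3(BJ)/def2-TZVP the calculation gives -7.0 kcal/mol, 0.8 kcal/mol away, inside the margin.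

How often such an estimate holds was counted on some computed cases of the class; for further cases it may hold less often.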